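`C[C@:6]12[C@@H](C(F)(F)F)[C@H](C=O)[C@H:8]([N:2]=[N:4]1)[N:1]=[N:5]2`

Do C6-N5 and N1-C8 have to break, and what has to be made in their place? Read the reaction from left to right: `C[C@:6]12[C@@H](C(F)(F)F)[C@H](C=O)[C@H:8]([N:2]=[N:4]1)[N:1]=[N:5]2>>C[C:6]1=[N:4][N:2]=[CH:8][C@@H](C=O)[C@@H]1C(F)(F)F.[N:1]#[N:5]`. The step drawn here, read from left to right, is a retro-Diels-Alder loss of dinitrogen from the bicyclic adduct of an azine and an alkene.

What are you looking at on the left? You have a bicyclic molecule with two bridgeheads, C6 and C8, joined by three bridges of two atoms each. Two of the bridges are nitrogen pairs, N1 and N5 in one, N2 and N4 in the other, and each pair is joined by a double bond. The third bridge is made of two saturated carbons. The one bound to C6 carries a trifluoromethyl group and a hydrogen, and the one bound to C8 carries a formyl group and a hydrogen. What sits on the reacting carbons themselves? C6 bears a methyl group and C8 bears a hydrogen.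

Now take the bonds in turn. C6-N5 breaks and N1-C8 breaks, which frees the whole N1 and N5 bridge, and N5-N1 becomes the triple bond of dinitrogen, `N#N`. What do C6 and C8 get in exchange? C6-N4 rises to a double bond, C8-N2 rises to a double bond, and N2-N4 drops to a single bond. The product, `C[C:6]1=[N:4][N:2]=[CH:8][C@@H](C=O)[C@@H]1C(F)(F)F`, is a single six-membered ring in which those two new carbon-nitrogen double bonds are linked through N2-N4.

Electronic energies in the gas phase, barriers from the reactant at its lowest located minimum; both levels on geometries from B3LYP-D3(BJ)/def2-SVP. This step's barrier is 9.1 kcal/mol at B3LYP-D3(BJ)/def2-SVP and 12.4 kcal/mol at ωB97M-V/def2-TZVP: it moves by +3.3 kcal/mol. The class's own record, 376 steps computed alike: a median move of +3.3 kcal/mol, eight of ten from +2.8 kcal/mol to +3.8 kcal/mol: this step lies inside that span. An estimate for a next step of the class computed alike: its barrier at B3LYP-D3(BJ)/def2-SVP and the class's median on top, 0.5 kcal/mol either way, for the barrier at ωB97M-V/def2-TZVP; eight of ten or more of the counted steps bear that out. With nothing added this step's barriers at B3LYP-D3(BJ)/def2-SVP and at ωB97M-V/def2-TZVP lie 3.3 kcal/mol apart; once the median is added the distance is 0.0 kcal/mol (the sum: 12.4 kcal/mol): within the allowance. This step belongs to the 376 steps counted.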